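How high is the barrier in this one step? I write it down: `C(C[N:1]([C@@H]1CC2=C(CC1)C(=O)CC(C2)(C)C)CCC)C.[Br:6][CH2:2]C=C>>CCC[N+:1]([C@H]1CCC2=C(CC(CC2=O)(C)C)C1)([CH2:2]C=C)CCC.[Br-:6]`. The change drawn is a displacement of halide from an alkyl halide by a tertiary amine.

I read the structures. N1 carries two propyl groups and a ring carbon, and it has no hydrogen. That ring carbon sits in a six-membered ring. This ring shares a carbon-carbon double bond with a second six-membered ring, which holds the ketone and a carbon with two methyl groups. C2 is a methylene carbon with Br6 on one side and a vinyl group on the other. One bond forms: N1-C2. One bond breaks: C2-Br6. In the product N1 bears four carbons and a positive charge, and Br6 is a bromide anion.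

That gives me my questions. How long are the two bonds at the saddle point? How much of each bond is there? Which partner gives up charge?

I take the two outer pictures for scale. I note C2-Br6 measuring 1.97 Å at the path's start. For the new bond I note N1-C2 measuring 1.53 Å in the path's last minimum. Between these pictures lies the saddle point, with N1-C2 of length 2.00 Å and C2-Br6 at 2.61 Å in the transition structure. And the line through the three reacting atoms? I find an angle N1-C2-Br6 of 158° at the saddle point.

Now the bonding. I fix the terms: GFN2-xTB supplied charges and Wiberg bond orders. The optimised structure has a bond order of 0.37 for N1-C2 in the transition structure and a bond order of 0.42 for C2-Br6.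

Which way does charge go? The substrate has given up charge at the transition state, and the allyl bromide has taken up charge at the saddle point.

Now the height, and energies are gas-phase electronic energy, counted from the complex of both partners, except where stated. A neural network potential named OrbMol v2 yielded the energies and structures. I commit to the answer to my opening question: the calculation shows a barrier of 31.2 kcal/mol. The path was followed from a single starting conformer. The potential imitates ωB97M-V/def2-TZVPD.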